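Read as drawn, the step is `COc1cccc([N:5]=[N+:9]=[N-:2])c1.C/[CH:6]=[CH:1]\C=O>>COc1cccc([N:5]2[N:9]=[N:2][C@@H:6](C)[C@H:1]2C=O)c1`. N5 of the azide carries the aryl ring, and that ring bears a methoxy group meta to the azide; N9 stands in the middle of the chain and N2 at its end. On the alkene, C1 carries the aldehyde group and C6 carries the methyl group, and these two groups are cis across C1-C6.

As drawn, from left to right, this step is a 1,3-dipolar cycloaddition of an azide to an alkene.

N5-C1 and N2-C6 form, which closes a ring of five atoms: N5, N9, N2, C6 and C1. C1-C6 drops to a single bond, as does N5-N9.

The forecaster reasoned that the meta methoxy group would have only a small inductive influence and would leave the barrier close to that of a plain phenyl azide. The forecaster expected the aldehyde group to lower the barrier only modestly because it thought the dipole relatively unpolarized. The forecaster judged conjugation with the forming bonds to be somewhat weaker in the s-trans orientation of the carbonyl group, and it expected a slightly raised barrier. Two pi bonds should give way to two sigma bonds and a new ring, and the forecaster expected a clearly downhill step.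

The height of the barrier needs a stated convention. Unless something else is named, an energy here is an electronic energy at ωB97M-V/def2-TZVP on geometries from B3LYP-D3(BJ)/def2-SVP in the gas phase and a barrier is counted from the separated molecules. In the calculation the step has a barrier of 19.1 kcal/mol at ωB97M-V/def2-TZVP//B3LYP-D3(BJ)/def2-SVP in the gas phase, in electronic energy, above the separated molecules. The blind forecast of 20.0 kcal/mol for the barrier in electronic energy above the separated molecules at ωB97M-V/def2-TZVP//B3LYP-D3(BJ)/def2-SVP in the gas phase was 0.9 kcal/mol too high, which counts as a hit.

The same structures can be carried to other levels of theory. Keeping the structures of the saddle point and of the minima on both sides as B3LYP-D3(BJ)/def2-SVP gave them, the barrier in electronic energy above the separated molecules in the gas phase is 13.8 kcal/mol at B3LYP-D3(BJ)/def2-SVP, 16.7 kcal/mol at B3LYP-D3(BJ)/def2-TZVP, 13.3 kcal/mol at PBE0-D3(BJ)/def2-SVP, 18.1 kcal/mol at ωB97X-D/6-311+G(d,p) and 19.1 kcal/mol at ωB97M-V/def2-TZVP. Each of these values can then be set against the level that supplied the geometries. Taken one at a time, from B3LYP-D3(BJ)/def2-SVP to B3LYP-D3(BJ)/def2-TZVP//B3LYP-D3(BJ)/def2-SVP the barrier, counted from the separated molecules, rises by 2.9 kcal/mol; both barriers are in electronic energy in the gas phase. In the second comparison, from B3LYP-D3(BJ)/def2-SVP to ωB97X-D/6-311+G(d,p)//B3LYP-D3(BJ)/def2-SVP the barrier, counted from the separated molecules, rises by 4.3 kcal/mol; both barriers are in electronic energy in the gas phase. In the third comparison, from B3LYP-D3(BJ)/def2-SVP to PBE0-D3(BJ)/def2-SVP//B3LYP-D3(BJ)/def2-SVP the barrier, counted from the separated molecules, moves by 0.5 kcal/mol: the two values count as about the same; both barriers are in electronic energy in the gas phase.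

The last setting to vary is the medium, with two continuum treatments for each of two solvents. Going from the gas phase to a conductor-like polarizable continuum model of acetonitrile at B3LYP-D3(BJ)/def2-SVP, in electronic energy, moves the barrier, counted from the separated molecules, by 0.5 kcal/mol: the two values count as about the same, while going from the gas phase to the SMD (solvation model based on density) continuum model of acetonitrile at B3LYP-D3(BJ)/def2-SVP, in electronic energy, moves the barrier, counted from the separated molecules, by 0.8 kcal/mol: the two values count as about the same. Going from the gas phase to a conductor-like polarizable continuum model of toluene at B3LYP-D3(BJ)/def2-SVP, in electronic energy, moves the barrier, counted from the separated molecules, by 0.3 kcal/mol: the two values count as about the same, while going from the gas phase to the SMD (solvation model based on density) continuum model of toluene at B3LYP-D3(BJ)/def2-SVP, in electronic energy, moves the barrier, counted from the separated molecules, by 0.7 kcal/mol: the two values count as about the same.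

Where does the step lead? The step has a -23.9 kcal/mol reaction energy at ωB97M-V/def2-TZVP//B3LYP-D3(BJ)/def2-SVP in the gas phase, in electronic energy, between the minima at the two ends of the path. The path shows a -17.5 kcal/mol reaction energy at B3LYP-D3(BJ)/def2-SVP in the gas phase, in electronic energy, between the minima at the two ends of the path. The calculation adds a -29.2 kcal/mol reaction energy at ωB97M-V/def2-TZVP//B3LYP-D3(BJ)/def2-SVP in the gas phase, in electronic energy, between the separate, relaxed molecules of the two sides. The blind forecast of -28.0 kcal/mol for the reaction energy in electronic energy between the separate, relaxed molecules of the two sides at ωB97M-V/def2-TZVP//B3LYP-D3(BJ)/def2-SVP in the gas phase was 1.2 kcal/mol too high, which counts as a hit.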